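`COC(=O)[N-:4][N+:6](C)=[CH2:9].Cl[C:8]#[CH:2]`

C9-C2 and N4-C8 are the bonds to look for in `COC(=O)[N-:4][N+:6](C)=[CH2:9].Cl[C:8]#[CH:2]>>COC(=O)[N:4]1[N:6](C)[CH2:9][CH:2]=[C:8]1Cl`. The step drawn here, read from left to right, is a 1,3-dipolar cycloaddition of an azomethine imine to an alkyne. The azomethine imine `[CH2:9]=[N+:6](C)[N-:4]C(=O)OC` is a chain of three atoms running from N4 through N6 to C9. N4 carries the formal negative charge and the methoxycarbonyl group; N6 carries the formal positive charge and a methyl group, and is double-bonded to C9, a methylene end. The alkyne `[CH:2]#[C:8]Cl` has chlorine on C8 and hydrogen on C2. Two bonds form: the methylene carbon C9 bonds to C2, the alkyne carbon with the hydrogen, and N4 bonds to C8, the alkyne carbon with the chlorine. C9-N6 drops to a single bond, and the triple bond C2-C8 becomes a double bond. The product `COC(=O)[N:4]1[C:8](Cl)=[CH:2][CH2:9][N:6]1C` is a five-membered ring with two neighbouring nitrogens and no formal charges; C8 now bears both chlorine and N4, and C9 is a ring methylene between N6 and C2. The geometries come from B3LYP-D3(BJ)/def2-SVP; the barriers, electronic energies in the gas phase, count from the separated molecules. Between B3LYP-D3(BJ)/def2-SVP and B3LYP-D3(BJ)/def2-TZVP this step's barrier moves by +3.6 kcal/mol: from 3.1 kcal/mol to 6.7 kcal/mol. The 54 steps of its class computed alike show +3.3 kcal/mol in the median for that change, eight of ten between +2.9 kcal/mol and +4.3 kcal/mol: this step lies inside that span. An estimate for a next step of the class computed alike: its barrier at B3LYP-D3(BJ)/def2-SVP and the class's median on top, 1.0 kcal/mol either way, for the barrier at B3LYP-D3(BJ)/def2-TZVP; eight of ten or more of the counted steps bear that out. This step's own barriers, 3.1 kcal/mol at B3LYP-D3(BJ)/def2-SVP and 6.7 kcal/mol at B3LYP-D3(BJ)/def2-TZVP, differ by 3.6 kcal/mol; adding the median gives 6.4 kcal/mol and leaves 0.3 kcal/mol: within the allowance. This step belongs to the 54 steps counted.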